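A: Start with the groups. The ring in `O=[S:3]1(=O)[CH2:5][C:6](C(F)F)=[CH:2][C@@H:7]1c1ccccc1` is five-membered. S3 carries two oxygens and is bonded to C5 and C7. C5 is a methylene carbon, C7 bears a phenyl group and one hydrogen, and C6 carries a difluoromethyl group and a double bond to C2.

B: What has to change?

A: Sulfur dioxide leaves. C5-S3 breaks and C7-S3 breaks. C5-C6 rises to a double bond, C2-C7 rises to a double bond, and C6-C2 drops to a single bond.

B: Then where is the fork?

A: The list of changing bonds is the same on both paths. The difference lies in the geometry of the new alkene. The E-alkene path is `O=[S:3]1(=O)[CH2:5][C:6](C(F)F)=[CH:2][C@@H:7]1c1ccccc1>>O=[S:3]=O.FC(F)[C:6](=[CH2:5])/[CH:2]=[CH:7]/c1ccccc1`, and the Z-alkene path is `O=[S:3]1(=O)[CH2:5][C:6](C(F)F)=[CH:2][C@H:7]1c1ccccc1>>O=[S:3]=O.FC(F)[C:6](=[CH2:5])/[CH:2]=[CH:7]\c1ccccc1`. The reactants in these drawings are mirror images, but either enantiomer can take either path.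

B: What would one expect from the structures alone?

A: The forecaster pictured a disrotatory opening in which the two paths differ in the turn of C7. The forecaster reasoned that the phenyl group would turn outward on the E-alkene path and inward on the Z-alkene path. The forecaster judged that the difluoromethyl group on C6 would be a spectator. An inward phenyl group should meet the inward hydrogen on C5 and the departing sulfur dioxide, and it should twist out of conjugation with the forming double bond. An outward phenyl group should keep that conjugation and meet no such contact. The forecaster expected that the E-alkene path would have the lower barrier, and the forecaster reasoned that the gap would come from the turn of this phenyl group alone.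

B: Now the barriers.

A: The level is ωB97M-V/def2-TZVP//B3LYP-D3(BJ)/def2-SVP in the gas phase and the energies are given in electronic energy, unless something else is named; a barrier is counted from the reactant at its lowest located minimum. The blind forecast that the E-alkene path would have the lower barrier holds: the barrier in electronic energy above the reactant at its lowest located minimum at ωB97M-V/def2-TZVP//B3LYP-D3(BJ)/def2-SVP in the gas phase on the Z-alkene path, 34.4 kcal/mol, is higher than that on the E-alkene path, 29.2 kcal/mol.

B: And the size of the gap?

A: The blind forecast of 4.0 kcal/mol for the gap by which the E-alkene path would lie below the other, both barriers taken in electronic energy above the reactant at its lowest located minimum at ωB97M-V/def2-TZVP//B3LYP-D3(BJ)/def2-SVP in the gas phase, came out 1.2 kcal/mol too small, which counts as a hit.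

B: Where does that leave the pair?

A: The E-alkene path is favoured over the Z-alkene path, of the paths computed. The barrier in electronic energy above the reactant at its lowest located minimum at ωB97M-V/def2-TZVP//B3LYP-D3(BJ)/def2-SVP in the gas phase of the E-alkene path lies 5.2 kcal/mol below that of the Z-alkene path.

B: And the barriers from the method used for the geometries?

A: The calculation has them as well: the barrier in electronic energy above the reactant at its lowest located minimum at B3LYP-D3(BJ)/def2-SVP in the gas phase on the E-alkene path, 15.3 kcal/mol, is lower than that on the Z-alkene path, 19.0 kcal/mol.

B: What about the two sides of the reaction, the ring against sulfur dioxide plus diene?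

A: The reaction energy in electronic energy between the separate, relaxed molecules of the two sides at ωB97M-V/def2-TZVP//B3LYP-D3(BJ)/def2-SVP in the gas phase on the E-alkene path, 14.4 kcal/mol, is lower than that on the Z-alkene path, 18.5 kcal/mol.

B: Now the transition states and their breaking bonds.

A: The bond orders are of Wiberg's kind, in the IAO basis, at B3LYP-D3(BJ)/def2-SVP. The transition state is central in both paths. At the E-alkene transition state, C7-S3 is further along than C5-S3.

B: Bond by bond, how do the two transition states compare?

A: Take C7-S3 next: the share of its change in bond order that C7-S3 has made at the Z-alkene transition state, 67%, and that at the E-alkene transition state, 65%, are about the same. For the other bond, the share of its change in bond order that C5-S3 has made at the Z-alkene transition state, 47%, is larger than that at the E-alkene transition state, 35%.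

B: And C5-S3 and C7-S3 as a pair?

A: The mean share of their change in bond order that the two breaking bonds have made at the E-alkene transition state, 50%, is smaller than that at the Z-alkene transition state, 57%. The balance between them comes out in one further number: the synchronicity at the E-alkene transition state, 0.70, is smaller than that at the Z-alkene transition state, 0.82.

B: Does the share of change made by C5-S3 go along with the barrier here?

A: In this pair the lower barrier in electronic energy above the reactant at its lowest located minimum at ωB97M-V/def2-TZVP//B3LYP-D3(BJ)/def2-SVP in the gas phase goes with the smaller share of its change in bond order that C5-S3 has made at the transition state.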